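For the reaction `C/[N:5]=[C:3](C)/[CH:9]=[C:7](/Br)[CH3:6]>>C[NH:5]/[C:3](C)=[CH:9]\[C:7](Br)=[CH2:6]`, which bonds change, how high is the barrier and where does the transition state lie?

In the reactant, H6 sits on the methyl carbon C6, and C6 is attached to C7. C7 also bears the bromine and is doubly bonded to C9. C9 is attached to C3, which carries a methyl group and is doubly bonded to N5. N5 carries a methyl group of its own. As drawn, H6-N5 forms and H6-C6 breaks. C6-C7 rises to a double bond, C9-C3 rises to a double bond, C7-C9 drops to a single bond and C3-N5 drops to a single bond.

As drawn, from left to right, this step is a [1,5] sigmatropic shift of hydrogen from a methyl group, cis to the imine carbon and facing the lone pair of nitrogen, to the nitrogen of a 1-azadiene, giving a dienamine.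

The forecaster reasoned that the cost would come from a hydrogen leaving what it mistook for an unactivated methyl carbon (C6 is in fact allylic) while the whole pi system reorganises at once. It reasoned that a nitrogen terminus would ease that cost, since nitrogen should accept the hydrogen more willingly. On balance it expected a costly step. The forecaster judged the carbon-hydrogen bond to be the weaker partner, so it expected H6-C6 to stretch noticeably before H6-N5 had shortened much. The forecaster assumed a step close to thermoneutral and concluded that the transition state would be central. A single cyclic rearrangement should give a path in one stage.

The setting, unless another is named: electronic energy, B3LYP-D3(BJ)/def2-SVP, the gas phase, with a barrier measured from the minimum at the reactant end of the path. By bond order is meant the Wiberg bond order in the IAO basis.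

Now to the path, and to H6 between C6 and N5. Once 25% of the stretch of the path in which the bonds change lies behind, the electronic energy at B3LYP-D3(BJ)/def2-SVP in the gas phase has come to 15.6 kcal/mol above the minimum at the reactant end of the path; H6-N5 measures 1.58 Å (bond order 0.18), H6-C6 measures 1.16 Å (0.72).

Where does the transition state lie? 42% of the stretch of the path in which the bonds change lies before the transition state.

And how do H6-N5 and H6-C6 stand there? Once 42% of the stretch of the path in which the bonds change lies behind, the electronic energy at B3LYP-D3(BJ)/def2-SVP in the gas phase has come to 21.6 kcal/mol above the minimum at the reactant end of the path; H6-N5 measures 1.32 Å (bond order 0.44), H6-C6 measures 1.39 Å (0.44).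

How high is the barrier? The calculation gives a barrier of 25.7 kcal/mol in electronic energy above the minimum at the reactant end of the path at ωB97M-V/def2-TZVP//B3LYP-D3(BJ)/def2-SVP in the gas phase. The path itself shows a barrier of 21.6 kcal/mol in electronic energy above the minimum at the reactant end of the path at B3LYP-D3(BJ)/def2-SVP in the gas phase. The blind forecast of 33.0 kcal/mol for the barrier in electronic energy above the minimum at the reactant end of the path at B3LYP-D3(BJ)/def2-SVP in the gas phase proved 11.4 kcal/mol too high.

The blind forecast that the transition state would be central holds: the two forming and breaking bonds have made 51% of their change in bond order at the transition state, on average: by that measure (under 40% early, over 60% late) it is central; where it lies on the way, in per cent of the stretch, is another measure.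

Do H6-C6 and H6-N5 change together or one after the other? H6-C6 is half changed at 40% of the stretch of the path in which the bonds change, and H6-N5 is half changed at 42% of that stretch. The blind forecast that H6-C6 would change before H6-N5 along the path stays open: the calculation does not settle it.

As for the shape of the profile, the forecast that the path would run in one stage holds: the path runs in one stage.

Further on, look again at H6 between N5 and C6. Once 94% of the stretch of the path in which the bonds change lies behind, the electronic energy at B3LYP-D3(BJ)/def2-SVP in the gas phase has come to 6.7 kcal/mol above the minimum at the reactant end of the path; H6-N5 measures 1.02 Å (bond order 0.82), H6-C6 measures 1.90 Å (0.06).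

The point at 94% of that stretch is not the path's end: its energy stands 5.9 kcal/mol above the minimum at the product end of the path. The step has a reaction energy of 0.8 kcal/mol in electronic energy between the minima at the two ends of the path at B3LYP-D3(BJ)/def2-SVP in the gas phase.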